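`CC(C)(C)[C@@H]1C[C:4](=[O:3])C[C@H](C(C)(C)C)N1.[RuH:1]<-1<-2<-3<-4<-5<-6([O]CC[NH:6]6C)<-[cH]6[c]1([cH]2[c]3([cH]5[c]64C)C)C`

The saturated ring with its ring nitrogen and two tert-butyl groups, the aromatic ring on the metal and the chain joining the alkoxide oxygen to N6 stay the same on both sides of this step: `CC(C)(C)[C@@H]1C[C:4](=[O:3])C[C@H](C(C)(C)C)N1.[RuH:1]<-1<-2<-3<-4<-5<-6([O]CC[NH:6]6C)<-[cH]6[c]1([cH]2[c]3([cH]5[c]64C)C)C>>CC(C)(C)[C@@H]1C[C@@H:4]([OH:3])C[C@H](C(C)(C)C)N1.[Ru:1]<-1<-2<-3<-4<-56([O]CC[N:6]6C)<-[c]6([cH]1[c]2([cH]5[c]4(C)[cH]36)C)C`.

What happens here is the reduction of a carbonyl group by a ruthenium hydride and the amine bound beside it. At the start Ru1 carries mesitylene and an amino alkoxide. Both geometries and energies come from a neural network potential named OrbMol v2. In the starting form, H1 sits on Ru1 as the hydride, H6 sits on N6, which also carries a methyl group and is bonded to Ru1, and C4-O3 is the ketone in the saturated ring. In the drawing C4-H1 and O3-H6 form, and Ru1-H1 and N6-H6 break. The two drawn molecules lie together as one complex at the start and at the end. Drawn after the step, the organic partner is a secondary alcohol and N6 is an amido nitrogen on Ru1.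

The drawing names the atoms but leaves the timing open. Does H1 reach C4 ahead of H6 reaching O3, or do they travel as one event? How far has each hydrogen travelled at the top of the path? What does the step cost?

Bond lengths at the start and the end are left out, as too few were checked. C4-H1 is 1.22 Å at the transition state, and Ru1-H1 comes to 1.91 Å at the saddle point. O3-H6 stands at 1.42 Å at the transition state, and N6-H6 is 1.12 Å at the transition state. At the saddle point the hydride lies nearer to carbon than to the metal but still bridges both, and the proton is on the move. At the transition state O3-C4 is 1.33 Å, and Ru1-N6 is 2.12 Å at the transition state. The angle Ru1-H1-C4 is 152° at the transition state, and the angle N6-H6-O3 measures 170° at the saddle point. A stop on the way, at an ion pair in which only the hydride has moved, is not ruled out by this method, and it would mean a second saddle point.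

OrbMol v2 imitates ωB97M-V/def2-TZVPD, and a small network taught at this level on like steps corrected the electronic energies. Electronic energies hold no zero-point energy, and a hydrogen moves in this step. The measure is gas-phase electronic energy, from the starting form. The path crosses a 14.8 kcal/mol barrier. The start is one located arrangement of the partners, in one conformer, which need not be the lowest. The step ends 1.9 kcal/mol above its start, which leaves a return barrier of 12.9 kcal/mol. The other steps of the cycle were left out.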